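`CC[C:6]#[N+:2][O-:9].COC(=O)[C:3](SC)=[CH2:7]`

Student: When the nitrile oxide adds to this alkene, how do I follow the ring closing along the path, and where does the top of the hill lie?

Start with the ring of atoms in which the bonds change. It has five members: C6, N2 and O9 come from the nitrile oxide `CC[C:6]#[N+:2][O-:9]`, while C3 and C7 come from the alkene `COC(=O)[C:3](SC)=[CH2:7]`. In the nitrile oxide, C6 carries an ethyl group and is drawn with a triple bond to N2, which bears a formal positive charge; O9 is the terminal oxygen with the formal negative charge. In the alkene, C3 carries both the methylthio group and the methyl ester group, and C7 is the plain methylene end. The product is `CC[C:6]1=[N:2][O:9][CH2:7][C@@:3]1(SC)C(=O)OC`, a ring of five atoms as drawn.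

Now read off what has to happen. C6-C3 forms, joining the nitrile oxide carbon to the substituted alkene carbon. O9-C7 forms, joining the oxygen to the methylene end. Inside the partners, C6-N2 drops to a double bond and C3-C7 drops to a single bond. C3 ends up with four different neighbours and is a stereocentre in the product.

That leaves several things open. Does the path pass through an intermediate? Do the two new bonds change together or one after the other? Where on the path is the transition state, and how high is it?

We need two conventions for the walk. For bonding, the charges are IAO charges and the bond orders are of Wiberg's kind, in the IAO basis. For the heights, energies are given in electronic energy at B3LYP-D3(BJ)/def2-SVP in the gas phase, unless something else is named, and a barrier is counted from the complex of the two partners.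

Take the overall form of the path to begin with: the path runs in one stage. On the sequence of the two new bonds, along the path O9-C7 and C6-C3 change together.

Next, locate the top. In the calculation, the transition state comes at 42% of the stretch of the path in which the bonds change, and judged by how far the bond changes have come, the transition state is early. Its reacting atoms form the ring of five atoms named above, with the ester carbonyl group in the s-trans arrangement relative to the reacting double bond of the alkene. The height of that point is a barrier in electronic energy above the complex of the two partners at B3LYP-D3(BJ)/def2-SVP in the gas phase that comes to 14.9 kcal/mol. Single-point energies on the same geometries yield a barrier in electronic energy above the complex of the two partners at ωB97M-V/def2-TZVP//B3LYP-D3(BJ)/def2-SVP in the gas phase that comes to 16.4 kcal/mol.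

Now step along the path and look at the molecule itself. The things to watch are the two gaps across which the partners join, one between the carbons and one between oxygen and the methylene carbon, each with its bond order. Close to the middle of the stretch, 49% into the stretch of the path in which the bonds change, the electronic energy at B3LYP-D3(BJ)/def2-SVP in the gas phase stands at 14.4 kcal/mol above the complex of the two partners; C6-C3 is 2.17 Å long (bond order 0.36), O9-C7 is 2.01 Å long (0.42).

From there, keep your eye on the same two contacts and ask what they look like once the ring stands as drawn in the product, and where the energy lies then relative to the starting complex. At the product end, 100% into that stretch the energy stands at -21.3 kcal/mol; C6-C3 is 1.62 Å long (bond order 0.90), O9-C7 is 1.50 Å long (0.90).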